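Student: Which bonds have to be made and broken in `C1CO[B:9]([CH2:8][CH:5]=[CH2:3])O1.C1CC1[CH:7]=[O:4]>>C1CO[B:9]([O:4][C@@H:7](C2CC2)[CH2:3][CH:5]=[CH2:8])O1`, and what sits at each reacting atom?

Tutor: C3-C7 and B9-O4 have to be made, and C8-B9 has to be broken. The step drawn here, read from left to right, is an allylboration of an aldehyde. On the left stand two molecules. In the boron compound, B9 sits in a five-membered ring with two oxygen atoms, and these are joined to each other by two methylene carbons. The third bond of B9 goes to C8, a methylene carbon that carries C5, and C5 is joined by a double bond to the methylene end C3. The other molecule is cyclopropanecarbaldehyde: C7 carries one hydrogen, a cyclopropyl group and a double bond to O4. On the right stands one molecule, a cyclic borate ester. B9 has three oxygen neighbours there: the two of its ring and O4. C7 is a stereocentre, drawn with one defined configuration, and bears hydrogen, the cyclopropyl group, O4 and C3. The allyl chain is attached to C7 through C3, the end opposite to the one that held boron. C3-C5 drops to a single bond, C5-C8 rises to a double bond, and O4-C7 drops to a single bond.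

A reaction energy is the difference between the separate, relaxed molecules of the two sides; the geometries come from B3LYP-D3(BJ)/def2-SVP and stay the same at both levels; the comparison is of electronic energies in the gas phase. From M06-2X/def2-TZVP to ωB97M-V/def2-TZVP this step's reaction energy goes from -41.5 kcal/mol to -39.2 kcal/mol; that is a shift of +2.3 kcal/mol. For this class (98 counted steps), the median shift is +2.6 kcal/mol, with eight of ten between +2.1 kcal/mol and +3.1 kcal/mol; this step, one of those counted, lies inside that span. For a further step in this class, the reaction energy at ωB97M-V/def2-TZVP is estimated as the one at M06-2X/def2-TZVP plus 2.6 kcal/mol, usually to within 0.5 kcal/mol (how far the span above reaches from its median); what the margin covers is the shift's spread among the counted steps, not the error of either level. Applied to this step, the rule turns -41.5 kcal/mol into -38.9 kcal/mol (plus 2.6 kcal/mol); at ωB97M-V/def2-TZVP the calculation gives -39.2 kcal/mol, a gap of 0.3 kcal/mol, inside the margin.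

How often such an estimate holds was counted on some computed cases of the class; for further cases it may hold less often.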